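Read from the drawing `CCC(=O)/[CH:6]=[CH:3]/[CH:2]=[CH:1]\[CH:10]=[CH:5]/[CH:7]=[CH2:8]>>CCC(=O)[C@H:6]1[CH2:8]\[CH:7]=[CH:5]/[CH:10]=[CH:1]\[CH:2]=[CH:3]/1`, the chain has two ends that differ. C6 carries a carbonyl group, which in turn bears an ethyl group, while C8 is a bare methylene end. Next to C6 stands C3, its partner in a double bond, and next to C8 stands C7, also its partner in a double bond.

Which bonds must change? The new bond C8-C6 forms between the two ends of the chain. At the C6 end, C3-C6 drops to a single bond and C2-C3 rises to a double bond. At the C8 end, C8-C7 drops to a single bond and C7-C5 rises to a double bond. In the middle of the chain, C1-C2 and C5-C10 drop to single bonds and C1-C10 rises to a double bond. The product `CCC(=O)[C@@H]1\C=C/C=C\C=C/C1` holds a ring of eight carbon atoms, and the carbonyl group now stands on a ring carbon.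

The step drawn here, read from left to right, is an 8 pi electrocyclic ring closure of an octatetraene.

The barrier is counted from the lowest conformer of the tetraene; the reactant end of the computed path is a coiled form of the chain that lies above that conformer, so a height counted from that end is smaller and is not the barrier of the reaction.

What shape does the saddle point take? The carbonyl group on C6 is s-cis: its oxygen lies on the same side of its bond to C6 as the double bond C3-C6.

How high does that saddle point stand? The setting, unless another is named: electronic energy, ωB97M-V/def2-TZVP//B3LYP-D3(BJ)/def2-SVP, the gas phase, with a barrier measured from the reactant at its lowest located minimum. On that footing, the step faces a 15.6 kcal/mol barrier at ωB97M-V/def2-TZVP//B3LYP-D3(BJ)/def2-SVP in the gas phase, in electronic energy, above the reactant at its lowest located minimum.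

What becomes of that height when the kind of energy changes? With zero-point energy included, the step has a 16.2 kcal/mol barrier at ωB97M-V/def2-TZVP//B3LYP-D3(BJ)/def2-SVP in the gas phase, in electronic energy with zero-point energy, above the reactant at its lowest located minimum. Passing to enthalpy, the step has a 15.2 kcal/mol barrier at ωB97M-V/def2-TZVP//B3LYP-D3(BJ)/def2-SVP in the gas phase, in enthalpy, above the reactant at its lowest located minimum. The next kind of energy brings an 18.3 kcal/mol barrier at ωB97M-V/def2-TZVP//B3LYP-D3(BJ)/def2-SVP in the gas phase, in free energy (harmonic, 1 atm), above the reactant at its lowest located minimum. The low modes, once treated after Grimme, give a 17.6 kcal/mol barrier at ωB97M-V/def2-TZVP//B3LYP-D3(BJ)/def2-SVP in the gas phase, in free energy (low modes after Grimme, 1 atm), above the reactant at its lowest located minimum.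

What does the standard state do to these free energies? A standard state is the reference concentration at which a free energy is quoted: for a dissolved species a fixed molarity, for a gas a fixed pressure. Moving the harmonic free energy to the molar standard state gives an 18.3 kcal/mol barrier at ωB97M-V/def2-TZVP//B3LYP-D3(BJ)/def2-SVP in the gas phase, in free energy (harmonic, 1 M), above the reactant at its lowest located minimum. With the low modes after Grimme, the same move gives a 17.6 kcal/mol barrier at ωB97M-V/def2-TZVP//B3LYP-D3(BJ)/def2-SVP in the gas phase, in free energy (low modes after Grimme, 1 M), above the reactant at its lowest located minimum.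

What do other levels of theory give for this saddle point? On the geometries optimised at B3LYP-D3(BJ)/def2-SVP, the saddle point's and those of the minima on both sides, the barrier in electronic energy above the reactant at its lowest located minimum in the gas phase comes to 11.8 kcal/mol at B3LYP-D3(BJ)/def2-SVP, 13.9 kcal/mol at M06-2X/6-311+G(d,p), 13.6 kcal/mol at M06-2X/6-31G(d), 11.0 kcal/mol at PBE0-D3(BJ)/def2-SVP and 15.6 kcal/mol at ωB97M-V/def2-TZVP.

How do those values stand against the level that supplied the geometries? In electronic energy in the gas phase, the change from B3LYP-D3(BJ)/def2-SVP to M06-2X/6-311+G(d,p)//B3LYP-D3(BJ)/def2-SVP raises the barrier, counted from the reactant at its lowest located minimum, by 2.1 kcal/mol. Likewise, in electronic energy in the gas phase, the change from B3LYP-D3(BJ)/def2-SVP to M06-2X/6-31G(d)//B3LYP-D3(BJ)/def2-SVP raises the barrier, counted from the reactant at its lowest located minimum, by 1.8 kcal/mol. For the remaining functional, in electronic energy in the gas phase, the change from B3LYP-D3(BJ)/def2-SVP to PBE0-D3(BJ)/def2-SVP//B3LYP-D3(BJ)/def2-SVP moves the barrier, counted from the reactant at its lowest located minimum, by 0.8 kcal/mol: the two values count as about the same.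

Where does the step lead?

The ring closure has a -15.8 kcal/mol reaction energy at B3LYP-D3(BJ)/def2-SVP in the gas phase, in electronic energy, between the minima at the two ends of the path.

The step shows a -21.9 kcal/mol reaction energy at ωB97M-V/def2-TZVP//B3LYP-D3(BJ)/def2-SVP in the gas phase, in electronic energy, between the minima at the two ends of the path.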